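Which bonds change in the step `CCC[C:4]1([Se@@:8](C)=[O:3])CCC[CH2:2]1>>CCC[C:4]1=[CH:2]CCC1.C[Se:8][OH:3]`, and what barrier does the calculation assign to it? The step drawn here, read from left to right, is a selenoxide syn elimination. The bonds to be made and broken are these: H2-O3 forms, and H2-C2 and C4-Se8 break. The reactant, `CCC[C:4]1([Se@@:8](C)=[O:3])CCC[CH2:2]1`, is a single molecule built on a five-membered carbon ring. C4 is the ring carbon that bears the selenium, and its four neighbours are Se8, the end carbon of an unbranched propyl chain, and two ring carbons, one of which is C2. Se8 carries a methyl group and O3, which is drawn doubly bonded to it and bears no hydrogen. The drawing marks Se8 as a stereocentre. C2 is a ring methylene, and H2 is one of its two hydrogens. One molecule gives two. C2-C4 rises to a double bond inside the ring, where C4 now bears the propyl chain as its one substituent and C2 bears a single hydrogen. The second product, `C[Se:8][OH:3]`, has Se8 bonded to its methyl group and, through a single bond, to O3, and O3 now bears the former H2. Harmonic frequencies, geometries and energies all come from B3LYP-D3(BJ)/def2-SVP; an ideal gas, 1 atm, 298.15 K; both barriers are heights above the reactant at its lowest located minimum; throughout this class one molecule passes through the saddle point. To the electronic barrier are added the changes in zero-point energy and thermal enthalpy and the entropy term, which is minus the temperature times the change in entropy. For this step the calculation gives 15.0 kcal/mol in electronic energy and 11.2 kcal/mol in free energy: its correction is -3.8 kcal/mol. By itself the entropy term is -0.1 kcal/mol: on one molecule's way to the saddle point, translation and nearly all rotation stay as they were. Over 158 counted steps of the class: a median correction of -3.6 kcal/mol, -4.4 kcal/mol to -2.9 kcal/mol for four in five; this step's correction lies inside that range. To estimate a further step of this class, take 3.6 kcal/mol off its electronic barrier and expect to be within 0.8 kcal/mol, as for at least four in five counted steps. Applied here the rule yields 11.4 kcal/mol, the calculation 11.2 kcal/mol; that leaves 0.2 kcal/mol, which is inside the margin. This step's electronic barrier is better taken from ωB97M-V/def2-TZVP, which on the same geometries gives 23.3 kcal/mol.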